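In `C[S@+:2]([CH2-:8])[CH2:9][CH2:7]c1ccoc1`, S2 carries a positive formal charge and three carbons: a methyl group, C8 and C9. C8 is a methylene carbon with a negative formal charge, bonded to S2 alone. C9 is a methylene carbon that links S2 to C7. C7 bears two hydrogens, one of them named H7, and a furan ring, a five-membered ring with one oxygen; the point of attachment is a ring carbon separated from the oxygen by one further ring carbon. The product side consists of the sulfide `C[S:2][CH3:8]`, which is dimethyl sulfide, and the alkene `c1cc([CH:7]=[CH2:9])co1`, a furan ring bearing a vinyl group. As drawn, from left to right, this step is an alpha',beta elimination of a free sulfonium ylide over five centres, the ylide carbon taking the beta hydrogen, giving an alkene and a sulfide. H7-C8 is the new bond, and it turns C8 into a methyl carbon on S2. H7-C7 breaks: H7 passes from C7 to C8. C9-S2 is lost as well, and C9 ends as a terminal methylene carbon with two hydrogens, bonded to C7 alone. C7-C9 rises to a double bond, and C7 carries one hydrogen beside the furan ring in the product.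

Only the level of the energy changes: the geometries are those of B3LYP-D3(BJ)/def2-SVP; the energies are electronic, in the gas phase; each reaction energy is taken between the separate, relaxed molecules of the two sides. This step's reaction energy reads -34.6 kcal/mol at B3LYP-D3(BJ)/def2-SVP and -30.5 kcal/mol at ωB97M-V/def2-TZVP, a shift of +4.1 kcal/mol. Over 50 counted steps of this class, shifts run from +0.4 kcal/mol to +4.4 kcal/mol in eight cases of ten, with a median of +3.0 kcal/mol; among those counted, this step lies inside that span. With a further step of this class in hand, add 3.0 kcal/mol to its reaction energy at B3LYP-D3(BJ)/def2-SVP to estimate the one at ωB97M-V/def2-TZVP; the margin is 2.6 kcal/mol, that span's farthest reach from its median; it is the shift's spread that the margin measures: how near either level comes to the true value is another matter. This step by the rule: -34.6 kcal/mol plus 3.0 kcal/mol comes to -31.6 kcal/mol, against -30.5 kcal/mol at ωB97M-V/def2-TZVP, a gap of 1.1 kcal/mol, inside the margin.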